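The forecaster's first thought was a question: which end of one molecule should meet which end of the other? The step on the page is `Br[C:9]#[N+:6][O-:5].CC(=O)N[C:8](C)=[CH2:3]>>CC(=O)N[C@:8]1(C)[O:5][N:6]=[C:9](Br)[CH2:3]1`.

The step drawn here, read from left to right, is a 1,3-dipolar cycloaddition of a nitrile oxide to an alkene. Partner A is `[O-:5][N+:6]#[C:9]Br`, which bears O5, N6 and C9, and partner B is `[CH2:3]=[C:8](C)NC(C)=O`, which bears C3 and C8. Two bonds form, C9-C3 and O5-C8, and the product carries a five-membered ring made of O5, N6, C9, C3 and C8. Bromine stays on C9. C8 bears a methyl group and the amide nitrogen, and C3 is the methylene end of the alkene.

How high should the barrier be? The forecaster reasoned that the electron-rich alkene of partner B and the electron-withdrawing bromine of partner A should lower it relative to a plain alkene. It argued that the disubstituted carbon C8 and the lost conjugation between the nitrogen lone pair and the alkene should add some cost.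

How should the forming bonds look? The forecaster thought that the nitrogen lone pair should push electron density onto C3. It reasoned that this push and the electron-poor dipole would put carbon-carbon bond formation in the lead. The forecaster expected C9-C3 to be considerably shorter than O5-C8 at the transition state, and it expected both to stay longer than in the product. It thought that the methyl group and the amide nitrogen on C8 would stretch O5-C8 further.

What kind of transition state should this be? The forecaster judged that forming two bonds and a five-membered ring should release energy. It concluded that the transition state would be early.

Now the calculation, beginning with the geometry. How long are the two forming bonds? The optimised structure has C9-C3 at 2.25 Å at the transition state. The forecast of 2.15 Å for C9-C3 turned out 0.10 Å too short, which counts as a hit. On the oxygen side the calculation has O5-C8 at 2.63 Å. The forecast of 2.55 Å for O5-C8 turned out 0.08 Å too short, which counts as a hit. The new ring ends up with C9-C3 at 1.50 Å at the product end of the path and O5-C8 at 1.47 Å.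

The next question concerns electrons and needs a definition: by bond order is meant the Wiberg bond order in the IAO basis, by charge the IAO charge, at B3LYP-D3(BJ)/def2-SVP. How far have the bonds come? The forming bonds show C9-C3 with a bond order of 0.25 at the transition state and O5-C8 with a bond order of 0.12. Inside the partners stand C9-N6 with a bond order of 2.10, C3-C8 with a bond order of 1.60 and O5-N6 with a bond order of 1.39. C9-C3 stands at 25% of its change in bond order, and O5-C8 stands at 13% of its change in bond order. The two forming bonds have made 19% of their change in bond order on average. The blind forecast that the transition state would be early holds: this is an early transition state.

How does the path run between its two ends? The path runs in one stage, and along the path C9-C3 changes before O5-C8.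

Which way does charge move between the partners? Partner B has given up 0.12 e of charge at the transition state, and partner A has taken up 0.12 e of charge at the transition state. Atom by atom, the methylene end shows a charge of -0.37 e on C3 at the reactant end of the path and then a charge of -0.34 e on C3 at the transition state. Its partner atom in the dipole shows a charge of -0.15 e on C9 at the reactant end of the path and then a charge of -0.11 e on C9 at the transition state.

That leaves the energies of the step. Unless something else is named, barriers are counted from the complex of the two partners and given in electronic energy, in the gas phase, at ωB97X-D/def2-TZVP//B3LYP-D3(BJ)/def2-SVP. The calculation arrives at a reaction energy that comes to -47.7 kcal/mol in electronic energy between the minima at the two ends of the path at ωB97X-D/def2-TZVP//B3LYP-D3(BJ)/def2-SVP in the gas phase. How high is the barrier? The climb comes out as a 16.6 kcal/mol barrier in electronic energy above the complex of the two partners at ωB97X-D/def2-TZVP//B3LYP-D3(BJ)/def2-SVP in the gas phase. The blind forecast of 13.0 kcal/mol for the barrier in electronic energy above the complex of the two partners at ωB97X-D/def2-TZVP//B3LYP-D3(BJ)/def2-SVP in the gas phase turned out 3.6 kcal/mol too low.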